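In `C=C/C=C/[c:2]1o[cH:3][cH:5][cH:9]1.c1coc([CH:7]=[O:6])n1>>C=C/C=C/[C@:2]12O[C@H:3]([CH:5]=[CH:9]1)[C@H:7](c1ncco1)[O:6]2`, the butadienyl chain sits on C2 of the furan ring, right next to the ring oxygen. C3, on the other side of that oxygen, carries only hydrogen. In the partner, C7 is the aldehyde carbon and O6 is the aldehyde oxygen. The oxazole ring hangs on C7 through its carbon between ring nitrogen and ring oxygen.

The drawing shows two bonds forming: C3-C7 joins the unsubstituted end of the furan to the aldehyde carbon, and C2-O6 joins the substituted end to the aldehyde oxygen. C5-C9 rises to a double bond. C3-C5 and C9-C2 each drop to a single bond, and C7-O6 drops to a single bond. The furan oxygen stays bonded to C2 and C3 and becomes a bridge between them. The butadienyl chain stays on C2, and the oxazole ring stays on C7.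

The step drawn here, read from left to right, is a hetero-Diels-Alder reaction of a diene with a heterodienophile.

The saddle point and the minima on both sides were optimised at B3LYP-D3(BJ)/def2-SVP, and every other level here is a single point on those geometries. At the saddle point the reacting atoms form a ring of six atoms, and the structure is endo. How high is the barrier to reach it? And what does each choice of level do to that number?

What follows is electronic energy at B3LYP-D3(BJ)/def2-SVP in the gas phase, with each barrier counted from the separated molecules, wherever nothing else is named. On the dispersion term alone, at B3LYP-D3(BJ)/def2-SVP, in electronic energy, the D3(BJ) dispersion term lowers the barrier, counted from the separated molecules, by 7.3 kcal/mol. Turning to the basis set, in electronic energy in the gas phase, the change from B3LYP-D3(BJ)/def2-SVP to B3LYP-D3(BJ)/def2-TZVP//B3LYP-D3(BJ)/def2-SVP raises the barrier, counted from the separated molecules, by 2.8 kcal/mol. With a different functional and a different basis set at once, in electronic energy in the gas phase, the change from B3LYP-D3(BJ)/def2-SVP to ωB97X-D/6-311+G(d,p)//B3LYP-D3(BJ)/def2-SVP moves the barrier, counted from the separated molecules, by 0.4 kcal/mol: the two values count as about the same.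

What does that leave as the barrier itself, level by level? In the calculation, on the geometries optimised at B3LYP-D3(BJ)/def2-SVP, the saddle point's and those of the minima on both sides, the barrier in electronic energy above the separated molecules in the gas phase comes to 23.7 kcal/mol at B3LYP-D3(BJ)/def2-SVP, 31.0 kcal/mol at B3LYP/def2-SVP, 26.5 kcal/mol at B3LYP-D3(BJ)/def2-TZVP and 23.3 kcal/mol at ωB97X-D/6-311+G(d,p).

The product side has its own numbers. How do the separated starting molecules stand against the separated product at each level? For the step as drawn, the calculation has a reaction energy that comes to 13.5 kcal/mol in electronic energy between the separate, relaxed molecules of the two sides at B3LYP-D3(BJ)/def2-SVP in the gas phase. Next comes a reaction energy that comes to 20.7 kcal/mol in electronic energy between the separate, relaxed molecules of the two sides at B3LYP/def2-SVP//B3LYP-D3(BJ)/def2-SVP in the gas phase. Then comes a reaction energy that comes to 17.6 kcal/mol in electronic energy between the separate, relaxed molecules of the two sides at B3LYP-D3(BJ)/def2-TZVP//B3LYP-D3(BJ)/def2-SVP in the gas phase. The remaining entry is a reaction energy that comes to 8.6 kcal/mol in electronic energy between the separate, relaxed molecules of the two sides at ωB97X-D/6-311+G(d,p)//B3LYP-D3(BJ)/def2-SVP in the gas phase.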